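The groups at the reacting atoms can be read off the drawing: `COc1ccc([C:1]2=[C:8](C)[CH2:2][S@:6](=O)[O:9][CH2:3]2)cc1>>COc1ccc([C:1]([C:8](C)=[CH2:2])=[CH2:3])cc1.O=[S:6]=[O:9]`.

The step drawn here, read from left to right, is a retro-hetero-Diels-Alder loss of sulfur dioxide from a sultine to a diene.

What sits at each reacting atom of the sultine? Its ring has six atoms: four carbons, one sulfur and one oxygen. C1 and C8 share the ring's double bond. C1 carries a para-methoxyphenyl group and C8 a methyl group. C2 and C3 are methylene carbons with two hydrogens each and no further substituent. C2 is bonded to C8 and S6, and C3 to C1 and O9. The aryl group therefore stands on the carbon next to C3, and the methyl group on the carbon next to C2. S6 is a stereocentre and carries a doubly bonded oxygen outside the ring.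

Which bonds are gone on the product side? C2-S6 breaks and C3-O9 breaks. Each of these two bonds joins a methylene carbon to the sulfur-oxygen unit. That unit leaves as sulfur dioxide, `O=S=O`, and one molecule on the left becomes two on the right. Neither side carries a formal charge.

What is new on the product side? No two atoms that were apart in the sultine become bonded; what is new lies in the bond orders as drawn. C2-C8 rises to a double bond, C1-C3 rises to a double bond, and C8-C1 drops to a single bond. O9-S6 rises to a double bond. The diene `[CH2:2]=[C:8](C)[C:1](=[CH2:3])c1ccc(OC)cc1` has C2 and C3 as its methylene ends, and C1 and C8 as its inner carbons.

Throughout this class one molecule becomes two; both reaction energies are taken between the separate, relaxed molecules of the two sides, the reactant side's energy being taken off the product side's; everything here is at B3LYP-D3(BJ)/def2-SVP in the gas phase, the geometries and harmonic frequencies too; free energies are for ideal gases at 298.15 K, each species at 1 atm.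

The correction of this step is -15.8 kcal/mol: its reaction energy is 17.2 kcal/mol in electronic energy and 1.4 kcal/mol in free energy.

-13.4 kcal/mol is the entropy term by itself: splitting one molecule into two trades vibration for translation and rotation; the remaining -2.4 kcal/mol of the correction comes from zero-point energy and thermal enthalpy.

Leaving the class aside and counting all 8,144 computed steps in which one molecule becomes two, none larger than 24 non-hydrogen atoms, around a median of -15.1 kcal/mol, four in five of the corrections lie from -17.1 kcal/mol to -13.3 kcal/mol; a step of an unknown class can go by this: take 15.1 kcal/mol off its electronic reaction energy, give or take 2.0 kcal/mol. The margin is too narrow for some kinds of splitting, though, which take off about 18 kcal/mol.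

Among 326 counted steps of this class the median correction is -16.3 kcal/mol; -17.0 kcal/mol to -15.7 kcal/mol holds four in five; this step's own correction lies inside that range.

The class's rule gives a further step's reaction energy in free energy as its electronic reaction energy less 16.3 kcal/mol, give or take 0.7 kcal/mol, as far as that range reaches from the median; such a margin covers the correction alone and says nothing of how accurate either reaction energy is.

Worked on this step, the rule by the count of molecules gives 2.1 kcal/mol; computed: 1.4 kcal/mol; 0.7 kcal/mol apart, inside the count's margin of 2.0 kcal/mol.

By the class's median, 17.2 kcal/mol less 16.3 kcal/mol, the estimate for this step is 0.9 kcal/mol: a gap of 0.5 kcal/mol to the computed 1.4 kcal/mol, inside the class's margin of 0.7 kcal/mol; of the two the class's rule lands nearer. The def2-SVP basis is too small for the bonds of oxidised sulfur. On the same geometries the more reliable ωB97M-V/def2-TZVP gives this step an electronic reaction energy of +10.8 kcal/mol. In free energy that makes -5.0 kcal/mol, which is downhill, not uphill.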